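The bonds change inside a ring: in `[N-:7]=[N+:6]=[O:3].Clc1ccccc1C[C:2]#[CH:1]>>Clc1ccccc1C[c:2]1[n:7][n:6][o:3][cH:1]1` the reacting atoms at the saddle point form a ring of five atoms, namely C1, C2, N7, N6 and O3. The step drawn here, read from left to right, is a 1,3-dipolar cycloaddition of nitrous oxide to an alkyne.

What can be read off the structures alone? C1 carries the hydrogen of the triple bond, and C2 carries the methylene group that leads to the chlorinated benzene ring. O3 is the oxygen end of the three-atom chain and N7 is its nitrogen end. Two bonds form, O3-C1 and N7-C2, and these join the chain and the alkyne in the product ring.

What does any number for this step rest on? A barrier is always a barrier at some level, so the level has to be named. The saddle point and the minima on both sides were optimised at B3LYP-D3(BJ)/def2-SVP, and M06-2X/def2-TZVP and ωB97M-V/def2-TZVP are single points on those structures. Two questions stay open. Which way does the barrier shift at each of the other two levels, and by how much? And what barrier stands at each level?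

Unless something else is named, barriers are counted from the separated molecules and given in electronic energy, in the gas phase, at B3LYP-D3(BJ)/def2-SVP. The shifts come first, one level at a time. From B3LYP-D3(BJ)/def2-SVP to M06-2X/def2-TZVP//B3LYP-D3(BJ)/def2-SVP the barrier, counted from the separated molecules, rises by 8.8 kcal/mol; both barriers are in electronic energy in the gas phase. The remaining level has a shift of its own: from B3LYP-D3(BJ)/def2-SVP to ωB97M-V/def2-TZVP//B3LYP-D3(BJ)/def2-SVP the barrier, counted from the separated molecules, rises by 5.3 kcal/mol; both barriers are in electronic energy in the gas phase.

With the shifts in hand, a sceptic still wants each barrier with its level attached. The calculation starts from a barrier that comes to 23.9 kcal/mol in electronic energy above the separated molecules at B3LYP-D3(BJ)/def2-SVP in the gas phase. The next level brings a barrier that comes to 32.7 kcal/mol in electronic energy above the separated molecules at M06-2X/def2-TZVP//B3LYP-D3(BJ)/def2-SVP in the gas phase. The third entry is a barrier that comes to 29.2 kcal/mol in electronic energy above the separated molecules at ωB97M-V/def2-TZVP//B3LYP-D3(BJ)/def2-SVP in the gas phase.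

What about the energy between the two sides of the step, with the saddle point left out of the question? The calculation arrives at a -45.4 kcal/mol reaction energy in electronic energy between the separate, relaxed molecules of the two sides at B3LYP-D3(BJ)/def2-SVP in the gas phase. Next stands a -41.9 kcal/mol reaction energy in electronic energy between the separate, relaxed molecules of the two sides at M06-2X/def2-TZVP//B3LYP-D3(BJ)/def2-SVP in the gas phase. The third entry is a -45.3 kcal/mol reaction energy in electronic energy between the separate, relaxed molecules of the two sides at ωB97M-V/def2-TZVP//B3LYP-D3(BJ)/def2-SVP in the gas phase.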